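What does the step on our board cost, `C1CCC[CH:6]1n1c2c(cc(c(Cl)c2)Cl)nc1C.c1cc2c(C(=O)[N:3]([O:5])C2=O)cc1>>c12n([C:6]3CCCC3)c(C)nc2cc(Cl)c(Cl)c1.c1cccc2c1C(=O)[N:3](C2=O)[OH:5]`? On the left we have the substrate and the phthalimide oxyl. The substrate carries a cyclopentane ring on a ring nitrogen of a dichlorinated benzimidazole, and a methyl group stands on the carbon next to that nitrogen. C6 is the ring carbon bonded to that nitrogen, and it bears H6. In the phthalimide oxyl, O5 sits on N3, and N3 stands between two carbonyl groups. O5 carries the unpaired electron on the left; C6 carries it on the right. The C6-H6 bond breaks and the new H6-O5 bond forms. The drawing shows a hydrogen atom transfer to the phthalimide N-oxyl radical.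

Let us put the open questions on the board. How far has H6 moved off C6 at the saddle, and how close to O5 has it come? The substrate has C6-H6 measuring 1.09 Å at the path's reactant end, and the calculation places H6 with H6-O5 measuring 1.24 Å and C6-H6 at 1.30 Å at the transition state. What of N3-O5, the bond that holds the oxygen taking up the hydrogen? The optimised structures have N3-O5 measuring 1.25 Å at the path's start, an N3-O5 distance of 1.32 Å at the saddle and an N3-O5 distance of 1.36 Å at the path's product end.

Now we come to the cost itself. For the energies, counting starts at the two partners' complex, in gas-phase electronic energy. Structures and energies were produced by OrbMol v2 (a neural network potential). The potential was fitted to ωB97M-V with def2-TZVPD. Electronic energies were corrected by a small network trained on similar steps at the potential's target DFT level. For this transfer the calculation gives an activation barrier of 22.4 kcal/mol. And where does the step finish, with the unpaired electron on C6? Its balance is a 10.8 kcal/mol reaction energy between the path's two minima, with the products together as one complex. The barrier starts from one conformer and arrangement of the partners, and a lower one may exist. The electronic energies contain no zero-point energy, while a hydrogen moves in this step.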